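What could the forecaster see, and what not? It saw two structures and the bonds that change. The numbers of the calculation lay out of its sight. The step on the page is `[N-:9]=[N+:5]=[O:1].CC(C)(C)[C:2]1=[CH:7]CCC1>>CC(C)(C)[C@:2]12CCC[C@H:7]1[N:9]=[N:5][O:1]2`. The step drawn here, read from left to right, is a 1,3-dipolar cycloaddition of nitrous oxide to an alkene. Partner A is `[N-:9]=[N+:5]=[O:1]`, which bears O1, N5 and N9, and partner B is `CC(C)(C)[C:2]1=[CH:7]CCC1`, which bears C2 and C7.

What can be read off the drawing? O1 ends up on C2, the ring carbon that bears the tert-butyl group, and N9 ends up on C7, the ring carbon that bears a hydrogen. Two bonds form, O1-C2 and N9-C7. C2-C7 drops to a single bond, and so does O1-N5. In the product, O1, N5 and N9 form a chain that links C2 and C7.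

Everything beyond this is inference, and it deserves to be treated as such. What had to be settled was how willing the dipole would be to react. The forecaster reasoned that nitrous oxide was a feeble dipole with strong bonds. The forecaster also reasoned that the tert-butyl group would polarise the double bond, so that C7 would bond readily to N9. The forecaster thought that the same group would hamper the approach of O1 to C2. The forecaster concluded that N9-C7 should be substantially formed at the saddle point, while O1-C2 should stay long. The forecaster argued that the dipole had to be bent and its strong bonds weakened before the new bonds paid off. The forecaster concluded that the transition state should lie midway along the path. The forecaster then judged the barrier from three things: the weak dipole, the substituted alkene and the hampered approach to C2.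

None of that is evidence yet, so each point needs its number. Is there one barrier to ask about, or more? The path has a single stage, and its saddle point has a single imaginary frequency of 415i cm-1. What moves in that mode? Of the stretching of the two forming bonds in the imaginary mode, N9-C7 makes up 63%.

How long are the new bonds at that point? Start from the nitrogen side, where the finished ring has an N9-C7 distance of 1.47 Å at the product end of the path. The optimised saddle point has an N9-C7 distance of 2.03 Å at the transition state. The forecast of 2.15 Å for N9-C7 came out 0.12 Å too long, which counts as a hit. Now the oxygen side, where the finished ring has an O1-C2 distance of 1.46 Å at the product end of the path. The saddle point has an O1-C2 distance of 2.20 Å at the transition state. The forecast of 2.45 Å for O1-C2 came out 0.25 Å too long.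

A distance alone leaves open how much bond is present, and that has to be asked separately. Bond orders are Wiberg bond orders in the IAO basis and charges are IAO charges, at B3LYP-D3(BJ)/def2-SVP. The saddle point carries an N9-C7 bond order of 0.42 at the transition state and an O1-C2 bond order of 0.27. Within the partners stand an O1-N5 bond order of 1.38, a C2-C7 bond order of 1.44 and an N9-N5 bond order of 2.09.

How far along the path does this place the saddle point? N9-C7 stands at 43% of its change in bond order, and O1-C2 stands at 29% of its change in bond order. The same structure has a synchronicity of 0.81 at the transition state. On average the two forming bonds stand at 36% of their change in bond order at the transition state. The blind forecast that the transition state would be central does not hold: the transition state is early.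

Does charge pass between the partners on the way up? Partner A has taken up 0.21 e of charge at the transition state, and partner B has given up 0.21 e of charge at the transition state.

Two energies remain to be known. Energies are given in enthalpy at ωB97M-V/def2-TZVP//B3LYP-D3(BJ)/def2-SVP in the gas phase and a barrier is counted from the complex of the two partners, unless something else is named. The step as a whole comes with a -14.1 kcal/mol reaction energy between the minima at the two ends of the path, in enthalpy at ωB97M-V/def2-TZVP//B3LYP-D3(BJ)/def2-SVP in the gas phase. The last unknown is the climb to the saddle point, and the calculation arrives at a barrier that comes to 27.6 kcal/mol above the complex of the two partners, in enthalpy at ωB97M-V/def2-TZVP//B3LYP-D3(BJ)/def2-SVP in the gas phase. The blind forecast of 28.0 kcal/mol for the barrier in enthalpy above the complex of the two partners at ωB97M-V/def2-TZVP//B3LYP-D3(BJ)/def2-SVP in the gas phase came out 0.4 kcal/mol too high, which counts as a hit.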